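`CC(C)C[C@H:1]1[CH:4]=[CH:7][CH2:9][S@:6](=O)[O:2]1`

Notes on the sultine fragmentation, starting from the drawing. An isobutyl group sits on C1, and C1 also carries the ring oxygen O2. C9 is a bare methylene bonded to the sulfur S6, which carries a second, doubly bonded oxygen. C4 and C7 are the alkene carbons between C1 and C9. C1, C4, C7, C9, S6 and O2 make up a six-membered ring.

The step as drawn: `CC(C)C[C@H:1]1[CH:4]=[CH:7][CH2:9][S@:6](=O)[O:2]1>>CC(C)C/[CH:1]=[CH:4]/[CH:7]=[CH2:9].O=[S:6]=[O:2]`.

As drawn, from left to right, this step is a retro-hetero-Diels-Alder loss of sulfur dioxide from a sultine to a diene.

In the drawing, C9-S6 and C1-O2 break, C7-C4 drops to a single bond, and C9-C7, C4-C1 and O2-S6 each rise to a double bond. The transition state is exo, with the reacting atoms in a ring of six.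

The forecaster reasoned that C1-O2 should be the weaker ring bond because the diene would gain conjugation. It reasoned that C9-S6 should stretch easily too. The forecaster judged the ring to be fragile. The forecaster reasoned that weak carbon-oxygen and carbon-sulfur bonds would be traded for a conjugated diene and the strong double bonds of sulfur dioxide. It expected the balance in electronic energy to land slightly on the uphill side.

Before any energy, the convention: the level is ωB97M-V/def2-TZVP//B3LYP-D3(BJ)/def2-SVP in the gas phase and the energies are given in electronic energy, unless something else is named; a barrier is counted from the reactant at its lowest located minimum. The calculation finds a 21.1 kcal/mol barrier in electronic energy above the reactant at its lowest located minimum at ωB97M-V/def2-TZVP//B3LYP-D3(BJ)/def2-SVP in the gas phase. The blind forecast of 23.0 kcal/mol for the barrier in electronic energy above the reactant at its lowest located minimum at ωB97M-V/def2-TZVP//B3LYP-D3(BJ)/def2-SVP in the gas phase lies 1.9 kcal/mol over the calculated value and counts as a hit.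

Now up the ladder of energy kinds. The first rung is a 19.4 kcal/mol barrier in electronic energy with zero-point energy above the reactant at its lowest located minimum at ωB97M-V/def2-TZVP//B3LYP-D3(BJ)/def2-SVP in the gas phase. The next rung is a 19.7 kcal/mol barrier in enthalpy above the reactant at its lowest located minimum at ωB97M-V/def2-TZVP//B3LYP-D3(BJ)/def2-SVP in the gas phase.

The free energy of activation is the Gibbs energy difference between the saddle point and the reactant, the quantity that enters a rate expression. The harmonic treatment yields a 19.0 kcal/mol barrier in free energy (harmonic, 1 atm) above the reactant at its lowest located minimum at ωB97M-V/def2-TZVP//B3LYP-D3(BJ)/def2-SVP in the gas phase. Next to vary are the low modes. That treatment yields a 19.1 kcal/mol barrier in free energy (low modes after Grimme, 1 atm) above the reactant at its lowest located minimum at ωB97M-V/def2-TZVP//B3LYP-D3(BJ)/def2-SVP in the gas phase.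

Last comes the standard state. The harmonic route ends at a 19.0 kcal/mol barrier in free energy (harmonic, 1 M) above the reactant at its lowest located minimum at ωB97M-V/def2-TZVP//B3LYP-D3(BJ)/def2-SVP in the gas phase. The other route ends at a 19.1 kcal/mol barrier in free energy (low modes after Grimme, 1 M) above the reactant at its lowest located minimum at ωB97M-V/def2-TZVP//B3LYP-D3(BJ)/def2-SVP in the gas phase.

Where does the count start? The minimum at the reactant end of the path is a starting point of its own. Counted from there, the step has a 21.1 kcal/mol barrier in electronic energy above the minimum at the reactant end of the path at ωB97M-V/def2-TZVP//B3LYP-D3(BJ)/def2-SVP in the gas phase.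

Now where the step leads. The path ends with a reaction energy of 5.1 kcal/mol in electronic energy between the minima at the two ends of the path at ωB97M-V/def2-TZVP//B3LYP-D3(BJ)/def2-SVP in the gas phase. The geometry method shows a reaction energy of 5.6 kcal/mol in electronic energy between the minima at the two ends of the path at B3LYP-D3(BJ)/def2-SVP in the gas phase. The fragments show a reaction energy of 6.5 kcal/mol in electronic energy between the separate, relaxed molecules of the two sides at ωB97M-V/def2-TZVP//B3LYP-D3(BJ)/def2-SVP in the gas phase. The blind forecast of 5.0 kcal/mol for the reaction energy in electronic energy between the separate, relaxed molecules of the two sides at ωB97M-V/def2-TZVP//B3LYP-D3(BJ)/def2-SVP in the gas phase lies 1.5 kcal/mol under the calculated value and counts as a hit.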